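The ring of atoms in which the bonds change has six atoms at the saddle point of this reaction: `CC(C)(C)[C:9](=[O:2])[CH:8](O)[OH:3]>>CC(C)(C)[CH:9]([OH:2])[C:8](O)=[O:3]`. In this step a carbon-hydrogen bond forms, a hydrogen-oxygen bond forms, a carbon-hydrogen bond breaks, a hydrogen-oxygen bond breaks, a carbon-oxygen single bond becomes a double bond and a carbon-oxygen double bond becomes a single bond; the steps of its class, steps that start from one molecule, taken from two public data sets and computed anew, all share this pattern of bonds between the same elements. In the steps of one class the same bonds change and the same ones share an atom; the members have at most 10 non-hydrogen atoms. At the saddle point that ring runs from C9 through H8, C8, O3, H3 and O2 back to C9. The reactant is one molecule holding a ketone and a geminal diol. Its carbonyl carbon C9 is double-bonded to O2 and carries a tert-butyl group and C8. C8 is the diol carbon: it bears H8, the hydroxyl group O3-H3 and a second hydroxyl group that has no label. H8 is bonded to C8 in the reactant and to C9 in the product: C8-H8 breaks and C9-H8 forms. H3 is bonded to O3 in the reactant and to O2 in the product: O3-H3 breaks and O2-H3 forms. Of the two carbon-oxygen bonds that change, C8-O3 rises to a double bond and C9-O2 drops to a single bond. The product is a carboxylic acid: C8 now bears O3 as its carbonyl oxygen and the unlabelled hydroxyl group, and C9 now bears the former H8 and the new hydroxyl group O2-H3. Measured from the minimum at the reactant end of the path, the two barriers share one level, B3LYP-D3(BJ)/def2-SVP in the gas phase, which also gave geometries and harmonic frequencies; in this class one molecule passes through the saddle point. A barrier with zero-point energy is the electronic barrier plus the change in the energy that vibrations retain at absolute zero. This step's barrier: 39.6 kcal/mol in electronic energy, 36.2 kcal/mol with zero-point energy; the correction is -3.4 kcal/mol. Over 76 counted steps of the class: a median correction of -4.2 kcal/mol, -5.1 kcal/mol to -3.3 kcal/mol for four in five; this step's correction lies inside that range. A margin of 0.9 kcal/mol around the electronic barrier less 4.2 kcal/mol took in at least four in five of these steps: keep it for a further step. Tried on this step: 39.6 kcal/mol with 4.2 kcal/mol taken off comes to 35.4 kcal/mol; the calculation gives 36.2 kcal/mol: 0.8 kcal/mol off, inside the margin.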